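Let me look at what is drawn. `CC(C)O[C:3]1=[CH:6][CH:5]=[CH:8][C@:9]1(C)[CH:7]=O>>CC(C)O[C@@:3]1([CH:7]=O)[CH:6]=[CH:5][CH:8]=[C:9]1C`. The ring has five members, all carbon. In the reactant, C9 is the saturated ring carbon, and it carries a methyl group and the formyl group, whose carbon is C7. C3 is its ring neighbour and carries the isopropoxy group through oxygen. C3 is double-bonded to C6, and C5 is double-bonded to C8. On the right, C3 holds the isopropoxy group and the formyl group, and C9 keeps the methyl group. The formyl carbon has moved to the neighbouring ring atom. I write that down bond by bond. C7-C3 forms. C7-C9 breaks. C3-C6 drops to a single bond, and C5-C8 drops to a single bond. C9-C8 rises to a double bond, and C6-C5 rises to a double bond. As drawn, from left to right, this step is a [1,5]-sigmatropic shift of an acyl group around a cyclopentadiene ring.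

Now, what is open? How high is the barrier for this move? Is it one number, or does it depend on what I count as energy? I settle the convention now. Energies are given in electronic energy at ωB97M-V/def2-TZVP//B3LYP-D3(BJ)/def2-SVP in the gas phase and a barrier is counted from the reactant at its lowest located minimum, unless something else is named.

I start with the bare electronic energy. The step has a barrier of 27.7 kcal/mol at ωB97M-V/def2-TZVP//B3LYP-D3(BJ)/def2-SVP in the gas phase, in electronic energy, above the reactant at its lowest located minimum.

Now the next term. Zero-point energy is the vibrational energy that a molecule keeps even in its lowest state. I bring it in. The step now shows a barrier of 26.2 kcal/mol at ωB97M-V/def2-TZVP//B3LYP-D3(BJ)/def2-SVP in the gas phase, in electronic energy with zero-point energy, above the reactant at its lowest located minimum. I check this as a shift too. The barrier, counted from the reactant at its lowest located minimum, falls by 1.5 kcal/mol when electronic energy with zero-point energy takes the place of electronic energy at B3LYP-D3(BJ)/def2-SVP in the gas phase.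

Enthalpy is my next stop. The same saddle point has a barrier of 26.0 kcal/mol at ωB97M-V/def2-TZVP//B3LYP-D3(BJ)/def2-SVP in the gas phase, in enthalpy, above the reactant at its lowest located minimum. Again I write down the shift. The barrier, counted from the reactant at its lowest located minimum, falls by 1.7 kcal/mol when enthalpy takes the place of electronic energy at B3LYP-D3(BJ)/def2-SVP in the gas phase.

I go on to free energy. The calculation assigns the step a barrier of 27.1 kcal/mol at ωB97M-V/def2-TZVP//B3LYP-D3(BJ)/def2-SVP in the gas phase, in free energy (harmonic, 1 atm), above the reactant at its lowest located minimum. As a shift, I note this too. The barrier, counted from the reactant at its lowest located minimum, moves by 0.6 kcal/mol when free energy (harmonic, 1 atm) takes the place of electronic energy at B3LYP-D3(BJ)/def2-SVP in the gas phase: the two values count as about the same.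

Now I change the treatment of the low modes. The step has a barrier of 26.7 kcal/mol at ωB97M-V/def2-TZVP//B3LYP-D3(BJ)/def2-SVP in the gas phase, in free energy (low modes after Grimme, 1 atm), above the reactant at its lowest located minimum.

The standard state is my final switch. Harmonic modes come back here, and the step shows a barrier of 27.1 kcal/mol at ωB97M-V/def2-TZVP//B3LYP-D3(BJ)/def2-SVP in the gas phase, in free energy (harmonic, 1 M), above the reactant at its lowest located minimum. With the Grimme treatment, I write down a barrier of 26.7 kcal/mol at ωB97M-V/def2-TZVP//B3LYP-D3(BJ)/def2-SVP in the gas phase, in free energy (low modes after Grimme, 1 M), above the reactant at its lowest located minimum.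

That leaves where the step leads. The step shows an 8.0 kcal/mol reaction energy at ωB97M-V/def2-TZVP//B3LYP-D3(BJ)/def2-SVP in the gas phase, in electronic energy, between the minima at the two ends of the path. It also shows an 8.6 kcal/mol reaction energy at B3LYP-D3(BJ)/def2-SVP in the gas phase, in electronic energy, between the minima at the two ends of the path.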